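In `FC(F)[C:5]#[N+:3][S-:1]` a difluoromethyl group sits on C5, the carbon end of the chain of C5, N3 and S1; N3 bears a formal positive charge and S1, at the other end, a formal negative one. In `C1CC[C:4](=[O:9])C1`, C4 is the carbonyl carbon, with a ring methylene group on each side, and O9 is the carbonyl oxygen. This ketone is cyclopentanone, whose ring has five carbon atoms. The step as a whole is drawn as `FC(F)[C:5]#[N+:3][S-:1].C1CC[C:4](=[O:9])C1>>FC(F)[C:5]1=[N:3][S:1][C:4]2(CCCC2)[O:9]1`. The step drawn here, read from left to right, is a 1,3-dipolar cycloaddition of a nitrile sulfide to a carbonyl group. Two bonds form. C5-O9 is a new bond, joining the carbon end of the nitrile sulfide to the carbonyl oxygen. S1-C4 is a new bond, joining the sulfur end to the carbonyl carbon. Of the bonds already present, C5-N3 is drawn triple on the left and double on the right, and O9-C4 drops to a single bond. The product, `FC(F)[C:5]1=[N:3][S:1][C:4]2(CCCC2)[O:9]1`, is a single molecule drawn with formal charges on none of its atoms. It holds two five-membered rings that share one carbon atom. C4 is that shared atom, and it carries both the oxygen and the sulfur of the new ring, in which O9 bridges to C5 and S1 to N3.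

A reaction energy here is the product side's energy less the reactant side's, taken between the separate, relaxed molecules of the two sides; geometries, harmonic frequencies and energies are all computed at B3LYP-D3(BJ)/def2-SVP in the gas phase; in this class two molecules become one; each species counts as an ideal gas at 1 atm, 298.15 K. In electronic energy the reaction energy is -35.1 kcal/mol, in free energy -18.3 kcal/mol: this step's correction comes to +16.8 kcal/mol. By itself the entropy term is +14.2 kcal/mol: of two molecules' translation and rotation only one molecule's is left in the product; the rest of the correction, +2.6 kcal/mol, is zero-point energy and thermal enthalpy. Taking every class together, over 22,021 computed steps in which two molecules become one, none larger than 28 non-hydrogen atoms, the corrections have their median at +18.1 kcal/mol; +16.1 kcal/mol to +19.7 kcal/mol holds four in five; a step of an unknown class can go by this: add 18.1 kcal/mol to its electronic reaction energy, give or take 2.0 kcal/mol. The margin is too narrow for some kinds of joining, though, whose correction is only about 15 kcal/mol. The 63 steps counted for this class have their median correction at +17.1 kcal/mol, and four in five of the corrections lie between +15.7 kcal/mol and +18.1 kcal/mol; the step told here stands inside that range. Knowing the class sharpens the estimate: add 17.1 kcal/mol to the electronic reaction energy of a further step to reach the one in free energy, margin 1.4 kcal/mol (how far that range reaches from its median); the margins told here describe the correction's spread, not the reaction energy's accuracy. The coarser rule, worked on this step, gives -17.0 kcal/mol where the calculation has -18.3 kcal/mol: 1.3 kcal/mol apart, inside the coarser rule's margin of 2.0 kcal/mol. By the class's median, -35.1 kcal/mol plus 17.1 kcal/mol, the estimate for this step is -18.0 kcal/mol: a gap of 0.3 kcal/mol to the computed -18.3 kcal/mol, inside the class's margin of 1.4 kcal/mol; on this step the class's rule is the closer of the two. With the geometries unchanged, a better level, ωB97M-V/def2-TZVP, gives this step an electronic reaction energy of -43.7 kcal/mol.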